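`C[C:7](C)=[CH:8]C(F)(F)F.CC(C)[C:2](=[O:1])[O:3][OH:10]`

On the alkene side, two methyl groups sit on C7 and the trifluoromethyl group sits on C8, the two ends of the double bond. On the peracid side, the isopropyl group sits on C2, which also holds the carbonyl oxygen O1 and the peroxy oxygen O3, and O10 at the end of that chain carries H10. The step as drawn is `C[C:7](C)=[CH:8]C(F)(F)F.CC(C)[C:2](=[O:1])[O:3][OH:10]>>C[C:7]1(C)[C@H:8](C(F)(F)F)[O:10]1.CC(C)[C:2]([OH:1])=[O:3]`. C7-O10, C8-O10 and H10-O1 form, while O10-H10 and O10-O3 break.

The step drawn here, read from left to right, is an epoxidation of an alkene by a peracid (the Prilezhaev reaction).

What might the structures alone lead one to expect? The forecaster reasoned that the two methyl groups on C7 should push electron density into the double bond. It reasoned that the trifluoromethyl group on C8 should pull much of that density back out. The forecaster pictured the peracid as the electrophile, and it reasoned that the barrier would follow the nucleophilicity of the alkene. It expected a barrier above that of a plain trisubstituted alkene. The forecaster assumed that the isopropyl group on C2 would add to the barrier. The forecaster reasoned that trading the weak peroxide bond and the carbon-carbon pi bond for two strong carbon-oxygen bonds should release energy; it thought that the new three-membered ring would take back a portion.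

How high is the climb? Unless something else is named, an energy here is an electronic energy at ωB97M-V/def2-TZVP on geometries from B3LYP-D3(BJ)/def2-SVP in the gas phase, and a barrier is counted from the separated molecules. The calculation finds a barrier in electronic energy above the separated molecules at ωB97M-V/def2-TZVP//B3LYP-D3(BJ)/def2-SVP in the gas phase that comes to 26.5 kcal/mol. The blind forecast of 18.0 kcal/mol for the barrier in electronic energy above the separated molecules at ωB97M-V/def2-TZVP//B3LYP-D3(BJ)/def2-SVP in the gas phase lies 8.5 kcal/mol under the calculated value.

From where is the climb counted? The two partners also form a complex, and that complex offers a second starting point. The same saddle point then shows a barrier in electronic energy above the complex of the two partners at ωB97M-V/def2-TZVP//B3LYP-D3(BJ)/def2-SVP in the gas phase that comes to 31.4 kcal/mol. Counted from the complex of the two partners the barrier in electronic energy at B3LYP-D3(BJ)/def2-SVP in the gas phase is 7.5 kcal/mol higher than counted from the separated molecules. The depth of the complex is no sharp number here: in a double-zeta basis close partners borrow each other's basis functions, and that lowers both the complex and the transition state by a few kcal/mol against the separated molecules.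

What do other levels make of the same geometries? With the saddle point and the minima on both sides kept as optimised at B3LYP-D3(BJ)/def2-SVP, the barrier in electronic energy above the separated molecules in the gas phase comes to 13.2 kcal/mol at B3LYP-D3(BJ)/def2-SVP, 27.1 kcal/mol at M06-2X/6-31G(d), 16.7 kcal/mol at PBE0-D3(BJ)/def2-SVP, 19.8 kcal/mol at PBE0-D3(BJ)/def2-TZVP and 26.5 kcal/mol at ωB97M-V/def2-TZVP.

How far does each one stand from the level that made the geometries? Set against B3LYP-D3(BJ)/def2-SVP, PBE0-D3(BJ)/def2-SVP//B3LYP-D3(BJ)/def2-SVP raises the barrier, counted from the separated molecules, by 3.5 kcal/mol, both in electronic energy in the gas phase. Then, set against B3LYP-D3(BJ)/def2-SVP, PBE0-D3(BJ)/def2-TZVP//B3LYP-D3(BJ)/def2-SVP raises the barrier, counted from the separated molecules, by 6.6 kcal/mol, both in electronic energy in the gas phase. And set against B3LYP-D3(BJ)/def2-SVP, M06-2X/6-31G(d)//B3LYP-D3(BJ)/def2-SVP raises the barrier, counted from the separated molecules, by 13.9 kcal/mol, both in electronic energy in the gas phase.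

What does a continuum around the molecules do to the barrier? Going from the gas phase to a conductor-like polarizable continuum model of acetonitrile at B3LYP-D3(BJ)/def2-SVP, in electronic energy, lowers the barrier, counted from the separated molecules, by 2.2 kcal/mol. Next, going from the gas phase to the SMD (solvation model based on density) continuum model of acetonitrile at B3LYP-D3(BJ)/def2-SVP, in electronic energy, moves the barrier, counted from the separated molecules, by 1.0 kcal/mol, which counts as about the same. For the second solvent, going from the gas phase to a conductor-like polarizable continuum model of toluene at B3LYP-D3(BJ)/def2-SVP, in electronic energy, moves the barrier, counted from the separated molecules, by 1.0 kcal/mol, which counts as about the same, and going from the gas phase to the SMD (solvation model based on density) continuum model of toluene at B3LYP-D3(BJ)/def2-SVP, in electronic energy, moves the barrier, counted from the separated molecules, by 0.3 kcal/mol, which counts as about the same.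

Where does the step lead? The blind forecast of -50.0 kcal/mol for the reaction energy in electronic energy between the separate, relaxed molecules of the two sides at ωB97M-V/def2-TZVP//B3LYP-D3(BJ)/def2-SVP in the gas phase lies 0.1 kcal/mol under the calculated value and counts as a hit. The calculation has a reaction energy of -49.9 kcal/mol in electronic energy between the separate, relaxed molecules of the two sides at ωB97M-V/def2-TZVP//B3LYP-D3(BJ)/def2-SVP in the gas phase. The path shows a reaction energy of -51.7 kcal/mol in electronic energy between the minima at the two ends of the path at ωB97M-V/def2-TZVP//B3LYP-D3(BJ)/def2-SVP in the gas phase. The step has a reaction energy of -52.0 kcal/mol in electronic energy between the minima at the two ends of the path at B3LYP-D3(BJ)/def2-SVP in the gas phase.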